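`[H]/N=[CH:5]\[C:3](=[O:1])[C:6](O)=[C:4](N)N`

The forecaster pictured the step as a shift of the imine-bearing carbon C5 from one end of a three-carbon span to the other. The structures show what must happen. In the reactant `[H]/N=[CH:5]\[C:3](=[O:1])[C:6](O)=[C:4](N)N` C5 is bonded to the carbonyl carbon C3, C3 is bonded to C6, which carries the hydroxyl group, and C6 is joined by a double bond to C4, which carries two amino groups. In the product `[H]/N=[CH:5]\[C:4](N)(N)[C:6](O)=[C:3]=[O:1]` C5 sits on C4. The bond C3-C5 breaks and the bond C4-C5 forms. C6-C4 drops to a single bond and C6-C3 rises to a double bond, so that C3 ends with two cumulated double bonds, one to O1 and one to C6. The reacting atoms C3, C6, C4 and C5 make up a ring of four atoms at the transition state.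

The forecaster reasoned that the two amino groups should make C4 a poor site for an incoming carbon. It reasoned that the cumulated arrangement at C3 should be less stable than the conjugated arrangement that is given up. The reaction was therefore expected to cost energy. The forecaster argued that C5 would have to bridge C3 and C4 across C6 with both partial bonds stretched beyond normal length. It thought that a carbon shift across such a span should be orbitally awkward, and that neither the hydroxyl group nor the amino groups would open a gentler route. From this the forecaster inferred its value for the barrier. The forecaster concluded that an unstable product should place the transition state late. It expected the breaking bond to be quite long, and it expected the forming bond to be somewhat shorter than the breaking one.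

The geometry comes before the energy. The calculation gives a saddle point with a single imaginary frequency of 559i cm-1, and along the path the bonds change in one stage. In the four-membered ring, C4-C5 at the transition state, 2.06 Å, is longer than C3-C5, 2.01 Å. These distances can be set against the ordinary single bonds at the two ends, where the calculation gives C3-C5 measuring 1.50 Å at the reactant end of the path and C4-C5 measuring 1.53 Å at the product end of the path. For the electronic side a convention is needed: charges are IAO charges and bond orders are Wiberg bond orders in the IAO basis, at B3LYP-D3(BJ)/def2-SVP. The calculation gives a bond order of 0.39 for C4-C5 at the transition state and a bond order of 0.37 for C3-C5. The relay through C6 appears in a bond order of 1.52 for C6-C3 and a bond order of 0.98 for C6-C4. On how far the exchange has gone, the two forming and breaking bonds have made 52% of their change in bond order on average. The migrating carbon carries 0.02 e on C5 at the reactant end of the path and -0.10 e on C5 at the transition state.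

The question of height remains, and its convention is this: barriers are counted from the minimum at the reactant end of the path; unless something else is named they are given in electronic energy, in the gas phase, at ωB97M-V/def2-TZVP//B3LYP-D3(BJ)/def2-SVP. The calculation gives a barrier of 70.0 kcal/mol in electronic energy above the minimum at the reactant end of the path at ωB97M-V/def2-TZVP//B3LYP-D3(BJ)/def2-SVP in the gas phase. Across the whole step it gives a reaction energy of 27.1 kcal/mol in electronic energy between the minima at the two ends of the path at ωB97M-V/def2-TZVP//B3LYP-D3(BJ)/def2-SVP in the gas phase.

The verdicts can now be taken item by item. On the forming bond, the blind forecast of 2.05 Å for C4-C5 at the transition state came out 0.01 Å too short, which counts as a hit. On the breaking bond, the forecast of 2.15 Å for C3-C5 came out 0.14 Å too long, which counts as a hit. On the position of the saddle point along the path, the blind forecast that the transition state would be late does not hold: the saddle point is central. On the height of the barrier, the blind forecast of 42.0 kcal/mol for the barrier in electronic energy above the minimum at the reactant end of the path at ωB97M-V/def2-TZVP//B3LYP-D3(BJ)/def2-SVP in the gas phase came out 28.0 kcal/mol too low.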